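Question: in `CC(=O)OCC(C)(C)[c:5]1[n:8][s:3][c:2](=O)[o:7]1>>CC(=O)OCC(C)(C)[C:5]#[N+:8][S-:3].O=[C:2]=[O:7]`, where along the path does the saddle point lie, and where does that place this step among the steps of its class?

Two bonds have to break, C5-O7 and S3-C2. Both of them are ring bonds of the reactant. As drawn, from left to right, this step is a loss of carbon dioxide from a 1,3,4-oxathiazol-2-one to a nitrile sulfide.

The reactant is `CC(=O)OCC(C)(C)[c:5]1[n:8][s:3][c:2](=O)[o:7]1`. It holds one five-membered ring. Going round that ring, the atoms are C5, N8, S3, C2 and O7, and O7 closes back onto C5. C2 stands between S3 and O7 and carries a carbonyl oxygen outside the ring. S3 and N8 carry no substituent. C5 stands between N8 and O7 and carries the one side chain of the molecule. The atom attached to C5 is a quaternary carbon, which bears two methyl groups and a methylene group. The methylene group is bonded to the oxygen of an acetate ester, and that ester group ends the chain. Every atom of the side chain is drawn alike on both sides of the arrow.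

Now the account of the step. One molecule goes in and two come out. Breaking C5-O7 takes O7 away from C5. Breaking S3-C2 takes C2 away from S3. C2 leaves with O7 and with its carbonyl oxygen, and these three atoms make up the small product, `O=[C:2]=[O:7]`. In that linear molecule C2-O7 rises to a double bond. The other product is `CC(=O)OCC(C)(C)[C:5]#[N+:8][S-:3]`. It keeps the whole side chain on C5 and keeps S3 attached to N8. In this open chain C5-N8 is drawn as a triple bond. N8 carries a positive formal charge, and S3, now the terminal atom, carries a negative one. The question for the path is how much of the change in C5-O7 and in S3-C2 has taken place at the saddle point.

At B3LYP-D3(BJ)/def2-SVP in the gas phase: electronic energies, counted from the minimum at the reactant end of the path; a bond's progress is the share made of its change in Wiberg bond order between the path's two ends. The barrier comes to 34.4 kcal/mol, the reaction energy to +8.9 kcal/mol. The saddle point has C5-O7 at 2.02 Å (bond order 0.28) and S3-C2 at 2.24 Å (bond order 0.49). The 237 steps of its class, computed alike, have a median of 62% for how far the two breaking bonds have come at the saddle point, and eight of ten lie between 61% and 63%; here it is 63% on the mean: this step lies at the upper edge of that span, within a point of its end. Halved at the median of their reaction energies, +8.3 kcal/mol, these steps show a median of 62% at the saddle points of the less uphill half and of 62% in the other half: within a point of each other: in this class the two halves do not part; this step is of the more uphill half. Over 167 classes computed alike the classes' saddle points lie at a median of 26% in the most downhill third of the classes, by their median reaction energies (-107.9 kcal/mol to -35.0 kcal/mol), of 39% in the middle third and of 51% in the third at the uphill end (-7.8 kcal/mol to +38.4 kcal/mol); this step's class, at +8.3 kcal/mol, stands in the last third; for related steps textbooks know this direction, the more downhill the earlier the saddle point, as the Hammond postulate. Over the steps of this step's class the bond in C5-O7's place is the further along at the saddle point in 100 of every 100, the one in S3-C2's place in 0; in 0 the two are level or no call can be made; in this step C5-O7 is the further along. Within one point of the median of this step's class: there lie eight of ten or more of its steps, and so much a next step of the class has to allow for. B3LYP-D3(BJ)/def2-SVP puts this step's barrier too low: on the same geometries ωB97M-V/def2-TZVP gives 41.8 kcal/mol. ωB97M-V/def2-TZVP also gives this step a reaction energy of +17.4 kcal/mol, though it may overshoot there. At ωB97M-V/def2-TZVP the median reaction energy for this step's class would be about +17 kcal/mol in place of +8.3 kcal/mol.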